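In `CO[C@:6]1(c2ccoc2)[CH:9]=[CH:1][C:7]1=O>>CO/[C:6](c1ccoc1)=[CH:9]\[CH:1]=[C:7]=O`, the one bond that has to break is C7-C6, and every other change in the drawing lies between atoms that are already joined. The step drawn here, read from left to right, is an electrocyclic ring opening of a cyclobutenone to a vinylketene.

The reactant contains a four-membered ring, with a carbonyl carbon and a carbon-carbon double bond in it. Going round this ring, the atoms are C6, C9, C1 and C7. C6 is the ring carbon that bears the methoxy group and the furan ring, and it has ring bonds to C9 and to C7. C7 is the carbonyl carbon, bonded to C1 on its other side, and C1-C9 is the double bond of the ring. Cutting C7-C6 turns the ring into an open chain that runs from C6 through C9 and C1 to C7. Both substituents stay on C6, the oxygen stays on C7, and C9 and C1 each keep their one hydrogen. In the drawn product C1-C9 drops to a single bond. C9-C6 rises to a double bond, and C7-C1 rises to a double bond as well, so C7 carries two double bonds, one to C1 and one to oxygen.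

The drawing leaves open how high the path climbs and where along it C7-C6 gives way. For the path, unless something else is named, barriers are counted from the minimum at the reactant end of the path and given in electronic energy, in the gas phase, at B3LYP-D3(BJ)/def2-SVP. Bond orders are Wiberg bond orders in the IAO basis. Along the path the bonds change in one stage.

The bond to watch is C7-C6. Once 1% of the stretch of the path in which the bonds change lies behind, the electronic energy at B3LYP-D3(BJ)/def2-SVP in the gas phase has come to 6.2 kcal/mol above the minimum at the reactant end of the path; C7-C6 measures 1.69 Å (bond order 0.80).

How far along the stretch does C7-C6 reach the midpoint of its change? C7-C6 has made half of its change by 58% of the stretch of the path in which the bonds change. Where does the transition state lie? The transition state lies at 64% of that stretch. How far has the bond change come there? Judged by how far the bond change has come at the transition state, 59% (under 40% early, over 60% late), the transition state is central; the per cent of the stretch says where it lies on the way, which is another measure. How high does the transition state stand? The calculation gives a barrier of 26.8 kcal/mol in electronic energy above the minimum at the reactant end of the path at B3LYP-D3(BJ)/def2-SVP in the gas phase. Beside it stands a barrier of 33.1 kcal/mol in electronic energy above the minimum at the reactant end of the path at ωB97M-V/def2-TZVP//B3LYP-D3(BJ)/def2-SVP in the gas phase.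

C7-C6 is again the bond to look at. Once 99% of the stretch of the path in which the bonds change lies behind, the electronic energy at B3LYP-D3(BJ)/def2-SVP in the gas phase has come to 13.6 kcal/mol above the minimum at the reactant end of the path; C7-C6 measures 2.44 Å (bond order 0.10). The point at 99% of that stretch is not the path's end: its energy stands 27.6 kcal/mol above the minimum at the product end of the path. The step as drawn has a -14.0 kcal/mol reaction energy in electronic energy between the minima at the two ends of the path at B3LYP-D3(BJ)/def2-SVP in the gas phase.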